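The question: which bonds are made and broken, and between which named atoms, in the step `CC(C)[C:11]1=[CH:7][CH2:4][CH:2]=[C:6](C)[CH2:10]1>>CC(C)[c:11]1[cH:7][cH:4][cH:2][c:6](C)[cH:10]1.[H][H]`?

The step drawn here, read from left to right, is a loss of dihydrogen from a cyclohexa-1,4-diene to an arene.

H4-H10 is the one bond to be made. H4-C4 and C10-H10 are the two bonds to be broken. H4 and H10 start on different ring carbons, H4 on C4 and H10 on C10, and each of these carbons bears a second hydrogen that stays on it in the same step.

The reactant, the diene `C[C:6]1=[CH:2][CH2:4][CH:7]=[C:11](C(C)C)[CH2:10]1`, is one molecule with one six-membered carbon ring, which runs C11, C7, C4, C2, C6, C10 and back to C11. Two ring double bonds are drawn in it, C11-C7 and C2-C6. C4 and C10 are its two saturated ring carbons. C4 is bonded to C7 and C2, and C10 is bonded to C11 and C6, so each saturated carbon stands between the two double bonds. C7 and C2 bear one hydrogen each. C11 bears an isopropyl group and C6 a methyl group, so C10 stands between the two substituted ring carbons, and C4 stands between the two unsubstituted ones. The bonds that join these two groups to the ring stay as drawn.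

With H4-C4 and C10-H10 broken, the four ring bonds at the saturated carbons change: C4-C2, C4-C7, C6-C10 and C10-C11, single as drawn in the reactant, gain double-bond character. C2-C6 and C11-C7, the two double bonds of the reactant, go down in bond order.

One molecule gives two. The arene `C[c:6]1[cH:2][cH:4][cH:7][c:11](C(C)C)[cH:10]1` has a benzene ring in place of the diene ring, and C4 and C10 now bear one hydrogen each. The other product, `[H][H]`, is dihydrogen, held by the new H4-H10 bond.

Both barriers count from the reactant at its lowest located minimum, at B3LYP-D3(BJ)/def2-SVP, with geometries and harmonic frequencies of that level, as an ideal gas at 298.15 K and 1 atm; in this class one molecule passes through the saddle point. From electronic to Gibbs free energy a barrier adds three changes: zero-point energy, thermal enthalpy, and entropy times minus the temperature. A correction of -3.8 kcal/mol leads from 46.2 kcal/mol in electronic energy to 42.4 kcal/mol in free energy. Over 74 counted reactions of the class: a median of -4.0 kcal/mol, -4.3 kcal/mol to -3.5 kcal/mol for four in five; here it lies inside that range. A margin of 0.5 kcal/mol around the electronic barrier less 4.0 kcal/mol took in at least four in five of these reactions: keep it for a further reaction. Here: 42.2 kcal/mol with the median correction, 42.4 kcal/mol by the calculation: 0.2 kcal/mol apart, inside the margin.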